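`N#Cc1cccc([N:5]=[N+:7]=[N-:3])c1.C[C:8]#[CH:6]`

The structures as drawn put an aryl ring with a meta cyano group on N5 of the azide and a methyl group on C8 of the alkyne, while C6 bears hydrogen: `N#Cc1cccc([N:5]=[N+:7]=[N-:3])c1.C[C:8]#[CH:6]>>C[c:8]1[n:5](-c2cccc(C#N)c2)[n:7][n:3][cH:6]1`. As drawn, from left to right, this step is a 1,3-dipolar cycloaddition of an azide to an alkyne. Two bonds form, N5-C8 and N3-C6, and the product holds a ring of five atoms in which the methyl-bearing C8 stands next to the aryl-bearing N5.

From these structures one would expect a sluggish step, with the cyano group making the azide only a slightly better acceptor. The forecaster reasoned that the methyl group on C8 and the aryl group on N5 would add a little to the barrier through their contact. It thought the orbital coefficients would favour this orientation less than the alternative one, but that is probably mistaken, since the usual frontier-orbital picture pairs N3 with C6, as drawn. The forecaster expected the step to run downhill because two new sigma bonds and a stabilised five-membered ring would replace the triple bond and the azide.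

How high is the climb? Barriers are counted from the separated molecules; unless something else is named they are given in electronic energy, in the gas phase, at ωB97M-V/def2-TZVP//B3LYP-D3(BJ)/def2-SVP. The calculation arrives at a barrier of 19.8 kcal/mol in electronic energy above the separated molecules at ωB97M-V/def2-TZVP//B3LYP-D3(BJ)/def2-SVP in the gas phase. The blind forecast of 26.0 kcal/mol for the barrier in electronic energy above the separated molecules at ωB97M-V/def2-TZVP//B3LYP-D3(BJ)/def2-SVP in the gas phase was 6.2 kcal/mol too high.

That figure depends on the kind of energy counted. Zero-point energy comes next, with a barrier of 20.7 kcal/mol in electronic energy with zero-point energy above the separated molecules at ωB97M-V/def2-TZVP//B3LYP-D3(BJ)/def2-SVP in the gas phase. The enthalpy stands at a barrier of 20.2 kcal/mol in enthalpy above the separated molecules at ωB97M-V/def2-TZVP//B3LYP-D3(BJ)/def2-SVP in the gas phase. The free energy of activation is the difference in Gibbs free energy between the saddle point and the separated reactants at a chosen temperature and standard state. Its harmonic form gives a barrier of 31.5 kcal/mol in free energy (harmonic, 1 atm) above the separated molecules at ωB97M-V/def2-TZVP//B3LYP-D3(BJ)/def2-SVP in the gas phase. Treating the low modes after Grimme leads to a barrier of 32.3 kcal/mol in free energy (low modes after Grimme, 1 atm) above the separated molecules at ωB97M-V/def2-TZVP//B3LYP-D3(BJ)/def2-SVP in the gas phase. A change of standard state then brings a barrier of 29.6 kcal/mol in free energy (harmonic, 1 M) above the separated molecules at ωB97M-V/def2-TZVP//B3LYP-D3(BJ)/def2-SVP in the gas phase. The same change, with the low modes after Grimme, brings a barrier of 30.4 kcal/mol in free energy (low modes after Grimme, 1 M) above the separated molecules at ωB97M-V/def2-TZVP//B3LYP-D3(BJ)/def2-SVP in the gas phase.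

The level of theory is the other choice examined here, with the geometries left as they are. On the geometries optimised at B3LYP-D3(BJ)/def2-SVP, the saddle point's and those of the minima on both sides, the barrier in electronic energy above the separated molecules in the gas phase comes to 13.7 kcal/mol at B3LYP-D3(BJ)/def2-SVP, 22.5 kcal/mol at M06-2X/def2-TZVP, 18.0 kcal/mol at ωB97X-D/def2-SVP and 19.8 kcal/mol at ωB97M-V/def2-TZVP. Each shift below is counted against the level of the geometries. Going from B3LYP-D3(BJ)/def2-SVP to M06-2X/def2-TZVP//B3LYP-D3(BJ)/def2-SVP, in electronic energy in the gas phase, raises the barrier, counted from the separated molecules, by 8.8 kcal/mol. Going from B3LYP-D3(BJ)/def2-SVP to ωB97X-D/def2-SVP//B3LYP-D3(BJ)/def2-SVP, in electronic energy in the gas phase, raises the barrier, counted from the separated molecules, by 4.3 kcal/mol.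

The path ends at the product. The geometry's own level gives a reaction energy in electronic energy between the minima at the two ends of the path at B3LYP-D3(BJ)/def2-SVP in the gas phase that comes to -63.2 kcal/mol. The calculation also has a reaction energy in electronic energy between the minima at the two ends of the path at ωB97M-V/def2-TZVP//B3LYP-D3(BJ)/def2-SVP in the gas phase that comes to -65.1 kcal/mol. A further figure is a reaction energy in electronic energy between the separate, relaxed molecules of the two sides at ωB97M-V/def2-TZVP//B3LYP-D3(BJ)/def2-SVP in the gas phase that comes to -70.1 kcal/mol. The blind forecast of -60.0 kcal/mol for the reaction energy in electronic energy between the separate, relaxed molecules of the two sides at ωB97M-V/def2-TZVP//B3LYP-D3(BJ)/def2-SVP in the gas phase was 10.1 kcal/mol too high.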